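How high is the barrier for `CC(C)C/[C:7]([CH-:9][N+:5]#[C:1]C)=[N:2]\C>>CC(C)C[c:7]1[cH:9][n:5][c:1](C)[n:2]1C`, and how much does that number depend on the level of theory?

Start with the bonds. One bond has to be made, C1-N2, and the drawing shows none that has to break. On the left, C1 carries a methyl group and is triply bonded to N5. N5 bears the formal positive charge and is bonded to C9, which bears the formal negative charge. C9 is bonded to C7, which holds the isobutyl group and is doubly bonded to N2, and N2 carries the second methyl group. When C1-N2 closes, the open chain of C1, N5, C9, C7 and N2 is joined at its ends. The product `C[c:1]1[n:5][cH:9][c:7](CC(C)C)[n:2]1C` holds a five-membered ring and carries no formal charges. Written with localised bonds, C7-N2 drops to a single bond, C9-C7 rises to a double bond and C1-N5 drops to a double bond.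

The step drawn here, read from left to right, is a ring closure of a C-imidoyl nitrile ylide to an imidazole.

The saddle point and the minima on both sides were optimised at B3LYP-D3(BJ)/def2-SVP, and every other level here is a single point on those geometries. What does it cost to reach that saddle point, and what energy separates the two sides? For the energies that answer this, barriers are counted from the reactant at its lowest located minimum; unless something else is named they are given in electronic energy, in the gas phase, at B3LYP-D3(BJ)/def2-SVP. At the level of the geometries, the calculation finds a 2.6 kcal/mol barrier in electronic energy above the reactant at its lowest located minimum at B3LYP-D3(BJ)/def2-SVP in the gas phase. For the whole step there is a reaction energy in electronic energy between the separate, relaxed molecules of the two sides at B3LYP-D3(BJ)/def2-SVP in the gas phase that comes to -61.2 kcal/mol.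

What do the single points make of these structures? Taking one basis set after another, the next level is B3LYP-D3(BJ)/6-31G(d). On the same saddle point it yields a 3.2 kcal/mol barrier in electronic energy above the reactant at its lowest located minimum at B3LYP-D3(BJ)/6-31G(d)//B3LYP-D3(BJ)/def2-SVP in the gas phase. The whole step comes with a reaction energy in electronic energy between the separate, relaxed molecules of the two sides at B3LYP-D3(BJ)/6-31G(d)//B3LYP-D3(BJ)/def2-SVP in the gas phase that comes to -60.5 kcal/mol. How large is the shift? Set against B3LYP-D3(BJ)/def2-SVP, B3LYP-D3(BJ)/6-31G(d)//B3LYP-D3(BJ)/def2-SVP moves the barrier, counted from the reactant at its lowest located minimum, by 0.6 kcal/mol, which counts as about the same, both in electronic energy in the gas phase.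

Now take another functional with another basis set, PBE0-D3(BJ)/def2-TZVP. Its single points give a 3.0 kcal/mol barrier in electronic energy above the reactant at its lowest located minimum at PBE0-D3(BJ)/def2-TZVP//B3LYP-D3(BJ)/def2-SVP in the gas phase. For the whole step they give a reaction energy in electronic energy between the separate, relaxed molecules of the two sides at PBE0-D3(BJ)/def2-TZVP//B3LYP-D3(BJ)/def2-SVP in the gas phase that comes to -66.0 kcal/mol. And the shift here? Set against B3LYP-D3(BJ)/def2-SVP, PBE0-D3(BJ)/def2-TZVP//B3LYP-D3(BJ)/def2-SVP moves the barrier, counted from the reactant at its lowest located minimum, by 0.4 kcal/mol, which counts as about the same, both in electronic energy in the gas phase.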